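Student: How high is the barrier of this ring closure, and how long are the three forming and breaking bonds at the transition state?

Here is the problem as it is set. The reaction is `[H]/N=C(\C[C:6](=O)/[CH:7]=N/[H])[C:8]#[N:1]>>[H]\N=[CH:7]/[N:1]=[C:8]1/C(=N/[H])C[C:6]1=O`. Unless something else is named, an energy here is an electronic energy at B3LYP-D3/TZVP in the gas phase, and a barrier is counted from the reactant as the data set optimised it on its own. The energies are the RGD1 data set's own, at B3LYP-D3/TZVP; the set assigned the saddle point to this reaction with a trained classifier and reports no path followed from it at a DFT level; bond orders and charges are ours, at B3LYP-D3(BJ)/def2-SVP on the data set's geometries. Wanted are the barrier and the lengths of C6-C8, C7-N1 and C6-C7 at the transition state.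

Let us begin with the drawn structures. In the reactant C6 is a carbonyl carbon, and it bears the imine carbon C7. A methylene group and a second imine carbon join C6 to the cyano group, whose carbon is C8 and whose nitrogen is N1. In the product C7 sits on N1, and C6 and C8 are neighbours in a ring of four carbon atoms. So C6-C8 forms, C7-N1 forms and C6-C7 breaks. The bond between C8 and N1 is drawn triple in the reactant and double in the product. The four reacting atoms C6, C7, N1 and C8 make up a ring of four at the transition state.

What would one say about the cost from the structures alone? The forecaster reasoned that four reacting centres in so tight a ring overlap poorly. It reasoned that the cyano group must bend while its triple bond becomes a double bond. The forecaster thought that the new four-membered ring adds to the price, and it thought that the new conjugation pays back only a part. The carbonyl group and the cyano group were expected to help somewhat, but the forecaster judged that neither removes the basic cost. The forecaster concluded that the barrier should stand above that of an ordinary addition.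

For this case the calculation gives a barrier in electronic energy at B3LYP-D3/TZVP in the gas phase (above the reactant as the data set optimised it on its own) that comes to 94.0 kcal/mol. On the barrier: the blind forecast of 46.0 kcal/mol for the barrier in electronic energy at B3LYP-D3/TZVP in the gas phase (above the reactant as the data set optimised it on its own) came out 48.0 kcal/mol too low. The two sides differ by a reaction energy of 15.5 kcal/mol in electronic energy at B3LYP-D3/TZVP in the gas phase (between the molecules of the two sides, each as the data set optimised it on its own). For the way back the calculation gives a reverse barrier of 78.5 kcal/mol in electronic energy at B3LYP-D3/TZVP in the gas phase (above the product as the data set optimised it on its own).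

Now the geometry. The forecaster expected the bond that breaks to be stretched but within reach of its partner. It expected the new ring bond to be a little longer than that, since the forecaster pictured the cyano carbon approaching from a bent arrangement.

The calculated saddle point has C6-C8 at 2.14 Å and C7-N1 at 2.02 Å and C6-C7 at 2.42 Å at the transition state. On the new ring bond: the forecast of 2.15 Å for C6-C8 came out 0.01 Å too long, which counts as a hit. On the bond that breaks: the forecast of 2.05 Å for C6-C7 came out 0.37 Å too short.

How far has each bond changed in this one picture? A word on the measures: the charges are IAO charges and the bond orders are of Wiberg's kind, in the IAO basis, at B3LYP-D3(BJ)/def2-SVP on the data set's geometries. The bond that breaks comes with a C6-C7 bond order of 0.18 at the transition state, and C6-C7 has made 81% of its change in bond order. On the two new bonds: C6-C8 has made 31% of its change in bond order, and C7-N1 has made 28% of its change in bond order. Set against the breaking bond: at the transition state, C6-C8 is less advanced than C6-C7, and at the transition state, C7-N1 is less advanced than C6-C7. The cyano bond has a C8-N1 bond order of 2.32 at the transition state. Over the three bonds, on average the three forming and breaking bonds stand at 46% of their change in bond order, and this is a central transition state.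

In short: a barrier of 94.0 kcal/mol in electronic energy at B3LYP-D3/TZVP in the gas phase (above the reactant as the data set optimised it on its own); C6-C8 at 2.14 Å and C7-N1 at 2.02 Å and C6-C7 at 2.42 Å at the transition state.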